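What did the forecaster have to go on? It had the drawn structures, the bonds that change, and the method; it had no energy, no length and no bond order from the calculation. The reactant is `C#C[C@H](C[Si](C)(C)C)OC=C` and the product is `C[Si](C)(C)CC=C=CCC=O`. Read with labels, `C[Si](C)(C)C[C@@H:2]([C:1]#[CH:7])[O:8][CH:4]=[CH2:3]>>C[Si](C)(C)C[CH:2]=[C:1]=[CH:7][CH2:3][CH:4]=[O:8]`, the drawing says what must happen. C3-C7 forms between the end of the vinyl group and the end of the alkyne. O8-C2 breaks. C4-O8 rises to a double bond, and so an aldehyde appears. C2-C1 rises to a double bond. C3-C4 drops to a single bond, and C1-C7 drops to a double bond. The reacting atoms C7, C1, C2, O8, C4 and C3 close a ring of six atoms at the transition state.

From there the forecaster reasoned toward a barrier. It thought that the silicon-bearing group on C2 should steady developing positive character at that carbon and so ease the climb somewhat. It also reasoned that bending the linear alkyne end toward C3 should cost energy and so make the shift harder than that of an allyl analogue. Weighing the two, the forecaster concluded on one figure for the barrier.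

On the lengths, the forecaster expected both changing bonds to be stretched at the saddle point. It reasoned that the new carbon-carbon contact should be the longer of the two, since the alkyne end would approach from farther out. On the position, the forecaster judged that the alkene and alkyne would be roughly midway in their rehybridisation, and it expected an energy release from the carbonyl that replaces the enol ether. The forecaster concluded that the transition state would be central.

What has to be known first? The geometry at the saddle point. The optimised structure has C3-C7 measuring 2.29 Å at the transition state, against C3-C7 measuring 1.51 Å at the product end of the path. The blind forecast of 2.20 Å for C3-C7 at the transition state is 0.09 Å shorter than the calculated value and counts as a hit. How far has the ether bond opened? The path starts with O8-C2 measuring 1.43 Å at the reactant end of the path, and the saddle point shows O8-C2 measuring 1.82 Å at the transition state. For this second distance, the forecast of 1.92 Å for O8-C2 is 0.10 Å longer than the calculated value and counts as a hit.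

How high is the climb? A convention is needed before any energy: the level is ωB97M-V/def2-TZVP//B3LYP-D3(BJ)/def2-SVP in the gas phase and the energies are given in electronic energy, unless something else is named; a barrier is counted from the reactant at its lowest located minimum. The calculation finds a barrier of 30.8 kcal/mol in electronic energy above the reactant at its lowest located minimum at ωB97M-V/def2-TZVP//B3LYP-D3(BJ)/def2-SVP in the gas phase. As to that height, the blind forecast of 31.0 kcal/mol for the barrier in electronic energy above the reactant at its lowest located minimum at ωB97M-V/def2-TZVP//B3LYP-D3(BJ)/def2-SVP in the gas phase lies 0.2 kcal/mol over the calculated value and counts as a hit. The other side of the step lies at a -19.9 kcal/mol reaction energy in electronic energy between the separate, relaxed molecules of the two sides at ωB97M-V/def2-TZVP//B3LYP-D3(BJ)/def2-SVP in the gas phase.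

Where on the way from reactant to product does the saddle point stand? Lengths alone do not say, and a measure of bonding is called for: by bond order is meant the Wiberg bond order in the IAO basis, by charge the IAO charge, at B3LYP-D3(BJ)/def2-SVP. The ring then carries a C3-C7 bond order of 0.28 at the transition state and an O8-C2 bond order of 0.49. Set against the whole change of each bond, C3-C7 has made 28% of its change in bond order, and O8-C2 has made 46% of its change in bond order. In the computed bond orders, the two forming and breaking bonds have made 37% of their change in bond order on average. The bonds that only change their order show a C4-O8 bond order of 1.34, a C2-C1 bond order of 1.29 and a C3-C4 bond order of 1.56, and the alkyne keeps a C1-C7 bond order of 2.51. Does anything happen in separate phases? In the calculation, along the path the bonds change in one stage. On the position of the saddle point, the blind forecast that the transition state would be central does not hold: this is an early transition state.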